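Exam question: how high is the barrier of `CS[C:6](=[S:8])[O:5][CH2:4]/[CH:7]=[CH:2]/C1CCCC1>>CS[C:6]([S:8][C@@H:2](C1CCCC1)[CH:7]=[CH2:4])=[O:5]` at each level of theory on one set of structures, and how far does each level stand from the level of the geometry?

S8-C2 has to form and O5-C4 has to break. The step drawn here, read from left to right, is a [3,3] rearrangement of an O-allylic thiono compound to the S-allylic thiolo compound, drawn as one step. In the reactant, C6 carries the methylthio group, a double bond to S8 and a single bond to O5. O5 is joined to the methylene carbon C4, C4 to C7, and C7 is double-bonded to C2, which bears the five-membered carbon ring. In the product, S8 is joined to C2, and C7 and C4 make up a vinyl group on that carbon. Reading the two drawings side by side, C6-O5 rises to a double bond and S8-C6 drops to a single bond. Likewise, C4-C7 rises to a double bond and C7-C2 drops to a single bond. At the saddle point the reacting atoms S8, C6, O5, C4, C7 and C2 form a ring of six atoms, and its shape is a boat.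

The saddle point and the minima on both sides were optimised at B3LYP-D3(BJ)/def2-SVP in the gas phase, and every other level is a single point on those geometries. What barrier does each level give, and how far does each stand from the level of the geometry? The level is B3LYP-D3(BJ)/def2-SVP in the gas phase, the energies are given in electronic energy and a barrier is counted from the reactant at its lowest located minimum, unless something else is named.

The starting value is a barrier that comes to 23.8 kcal/mol in electronic energy above the reactant at its lowest located minimum at B3LYP-D3(BJ)/def2-SVP in the gas phase. The first single point yields a barrier that comes to 22.9 kcal/mol in electronic energy above the reactant at its lowest located minimum at B3LYP-D3(BJ)/6-31G(d)//B3LYP-D3(BJ)/def2-SVP in the gas phase. Next comes a barrier that comes to 30.7 kcal/mol in electronic energy above the reactant at its lowest located minimum at ωB97X-D/def2-SVP//B3LYP-D3(BJ)/def2-SVP in the gas phase. The third single point yields a barrier that comes to 27.9 kcal/mol in electronic energy above the reactant at its lowest located minimum at ωB97X-D/6-311+G(d,p)//B3LYP-D3(BJ)/def2-SVP in the gas phase. The series closes with a barrier that comes to 29.5 kcal/mol in electronic energy above the reactant at its lowest located minimum at M06-2X/6-311+G(d,p)//B3LYP-D3(BJ)/def2-SVP in the gas phase.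

What does the step as a whole come to, from reactant to product? The calculation starts from a -11.2 kcal/mol reaction energy in electronic energy between the reactant and the product, each at its lowest located minimum at B3LYP-D3(BJ)/def2-SVP in the gas phase. The single points then give a -10.2 kcal/mol reaction energy in electronic energy between the reactant and the product, each at its lowest located minimum at B3LYP-D3(BJ)/6-31G(d)//B3LYP-D3(BJ)/def2-SVP in the gas phase and a -11.1 kcal/mol reaction energy in electronic energy between the reactant and the product, each at its lowest located minimum at ωB97X-D/def2-SVP//B3LYP-D3(BJ)/def2-SVP in the gas phase. The remaining two give a -12.9 kcal/mol reaction energy in electronic energy between the reactant and the product, each at its lowest located minimum at ωB97X-D/6-311+G(d,p)//B3LYP-D3(BJ)/def2-SVP in the gas phase and a -11.7 kcal/mol reaction energy in electronic energy between the reactant and the product, each at its lowest located minimum at M06-2X/6-311+G(d,p)//B3LYP-D3(BJ)/def2-SVP in the gas phase.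

That leaves the distance of each barrier from the starting value, taken in the same order. For the first single point, set against B3LYP-D3(BJ)/def2-SVP, B3LYP-D3(BJ)/6-31G(d)//B3LYP-D3(BJ)/def2-SVP moves the barrier, counted from the reactant at its lowest located minimum, by 0.9 kcal/mol: the two values count as about the same; both barriers are in electronic energy in the gas phase. For the second, set against B3LYP-D3(BJ)/def2-SVP, ωB97X-D/def2-SVP//B3LYP-D3(BJ)/def2-SVP raises the barrier, counted from the reactant at its lowest located minimum, by 6.9 kcal/mol; both barriers are in electronic energy in the gas phase. For the third, set against B3LYP-D3(BJ)/def2-SVP, ωB97X-D/6-311+G(d,p)//B3LYP-D3(BJ)/def2-SVP raises the barrier, counted from the reactant at its lowest located minimum, by 4.1 kcal/mol; both barriers are in electronic energy in the gas phase. For the fourth, set against B3LYP-D3(BJ)/def2-SVP, M06-2X/6-311+G(d,p)//B3LYP-D3(BJ)/def2-SVP raises the barrier, counted from the reactant at its lowest located minimum, by 5.7 kcal/mol; both barriers are in electronic energy in the gas phase.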